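Let us begin at the whiteboard, with two structures and nothing else. The forecaster thought at once of the trifluoromethyl group. We write the step out in full: `FC(F)(F)/[CH:7]=[CH:9]/[CH:1]=[O:4].CCS[CH:6]=[CH2:3]>>CCS[C@H:6]1[O:4][CH:1]=[CH:9][C@@H:7](C(F)(F)F)[CH2:3]1`. As drawn, from left to right, this step is a hetero-Diels-Alder reaction of a heterodiene with an alkene. Partner A is `[O:4]=[CH:1]/[CH:9]=[CH:7]/C(F)(F)F`, which bears C1, O4, C7 and C9, and partner B is `[CH2:3]=[CH:6]SCC`, which bears C3 and C6.

We read the drawing together. C7-C3 forms and O4-C6 forms, which closes a six-membered ring. C1-O4 drops to a single bond, C7-C9 drops to a single bond, C3-C6 drops to a single bond, and C9-C1 rises to a double bond.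

The forecaster reasoned that the trifluoromethyl group on C7 would pull electron density out of partner A and lower its acceptor orbital. It reasoned that the sulfur lone pair would raise the donor orbital of partner B, and that the two partners should then be matched for a concerted, strongly asynchronous path. The forecaster expected the terminal carbon C3 to attack C7, and it expected the sulfur-bearing carbon C6 to pair with O4. The forecaster expected C7-C3 to be the advanced bond at the saddle point, and it expected O4-C6 to be long and weakly formed.

On the height of the climb, the forecaster argued that the favourable orbital match should put it below that of a parent all-carbon cycloaddition. It reasoned that the climb should still be a real one, since the six reacting atoms would have to be organised. The forecaster guessed one figure for that climb and one length for each forming bond. The forecaster judged that one bond would be largely formed and the other hardly begun, and that the charge transfer would be substantial and incomplete. The forecaster concluded that the transition state should be central along the path.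

Now we go to the calculation and look for the saddle point. The optimised structure carries a single imaginary frequency of 343i cm-1. We ask which motion that mode describes. C7-C3 makes up 93% of the stretching of the two forming bonds in the imaginary mode, and O4-C6 makes up 7% of the stretching of the two forming bonds in the imaginary mode.

Let us take the distances one at a time, starting with the new carbon-carbon bond. For scale, we write down C7-C3 at 1.54 Å at the product end of the path. Beside that we put C7-C3 at 1.89 Å at the transition state. The forecast of 2.12 Å for C7-C3 was 0.23 Å too long.

We move over to the oxygen end of the ring and do the same. For scale, the board gets O4-C6 at 1.43 Å at the product end of the path. Next to it goes O4-C6 at 2.75 Å at the transition state. The forecast of 2.62 Å for O4-C6 was 0.13 Å too short, which counts as a hit.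

Distances are one view, and we also want a view of the electrons. By bond order is meant the Wiberg bond order in the IAO basis, by charge the IAO charge, at B3LYP-D3(BJ)/def2-SVP. The two new bonds stand with C7-C3 with a bond order of 0.57 at the transition state and O4-C6 with a bond order of 0.10. Within the frame of partner A we find C9-C1 with a bond order of 1.29, C7-C9 with a bond order of 1.32 and C1-O4 with a bond order of 1.60. The double bond drawn in partner B appears as C3-C6 with a bond order of 1.38.

How far has each new bond come? C7-C3 has covered 57% of the way to its product bond order, and O4-C6 has covered 11% of the way to its product bond order. The two forming bonds have made 34% of their change in bond order on average. The blind forecast that the transition state would be central does not hold: the saddle point is early.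

What do the orbitals of the separate molecules look like? Partner A has the HOMO of partner A at -7.7 eV at B3LYP-D3(BJ)/def2-SVP and the LUMO of partner A at -2.8 eV at B3LYP-D3(BJ)/def2-SVP. Partner B has the HOMO of partner B at -5.8 eV at B3LYP-D3(BJ)/def2-SVP and the LUMO of partner B at 0.0 eV at B3LYP-D3(BJ)/def2-SVP. We pair them across the two molecules. The gap from the HOMO of partner A to the LUMO of partner B at B3LYP-D3(BJ)/def2-SVP, 7.8 eV, is larger than the gap from the HOMO of partner B to the LUMO of partner A at B3LYP-D3(BJ)/def2-SVP, 3.1 eV.

Next we follow the charge between the molecules. Partner B has given up 0.34 e of charge at the transition state, and partner A has taken up 0.34 e of charge at the transition state. On the carbonyl oxygen, we set -0.41 e on O4 at the reactant end of the path beside -0.50 e on O4 at the transition state.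

That leaves the energies, and we should fix our conventions on the board. What follows is electronic energy at ωB97M-V/def2-TZVP on geometries from B3LYP-D3(BJ)/def2-SVP in the gas phase, with each barrier counted from the complex of the two partners, wherever nothing else is named. The step as a whole comes to a reaction energy of -30.1 kcal/mol at ωB97M-V/def2-TZVP//B3LYP-D3(BJ)/def2-SVP in the gas phase, in electronic energy, between the minima at the two ends of the path.

How high is the pass between the two ends? We start with what it costs to distort each partner into its transition-state geometry. The electronic distortion energy of partner B at B3LYP-D3(BJ)/def2-SVP in the gas phase, 11.9 kcal/mol, is smaller than that of partner A, 19.6 kcal/mol. Now the attraction between the distorted partners goes into the ledger, and the 19.6 kcal/mol of electronic energy to distort partner A, the 11.9 kcal/mol of electronic energy to distort partner B and the electronic interaction energy of -27.2 kcal/mol between them add up to the barrier of 4.3 kcal/mol in electronic energy above the separated molecules at B3LYP-D3(BJ)/def2-SVP in the gas phase.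

One line remains on the board, and it is the climb from the complex. The calculation arrives at an 18.3 kcal/mol barrier at ωB97M-V/def2-TZVP//B3LYP-D3(BJ)/def2-SVP in the gas phase, in electronic energy, above the complex of the two partners. The blind forecast of 17.0 kcal/mol for the barrier in electronic energy above the complex of the two partners at ωB97M-V/def2-TZVP//B3LYP-D3(BJ)/def2-SVP in the gas phase was 1.3 kcal/mol too low, which counts as a hit.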